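Start with the two structures, `Cl[C:4]#[N+:1][O-:8]` and `C[N:7]=[CH2:3]`, and look at what sits on the atoms that will react. In the first, a chlorine stands on C4, and C4 is triply bonded to N1, which carries a positive formal charge and the negatively charged O8. In the second, a methyl group stands on N7, and N7 is doubly bonded to C3, a bare methylene end. Now the whole change as drawn: `Cl[C:4]#[N+:1][O-:8].C[N:7]=[CH2:3]>>C[N:7]1[C:4](Cl)=[N:1][O:8][CH2:3]1`. As drawn, from left to right, this step is a 1,3-dipolar cycloaddition of a nitrile oxide to an imine.

What do you read off it? Two bonds form, C4-N7 and O8-C3, and a ring of five atoms closes. N7-C3 drops to a single bond, and C4-N1 drops from a triple to a double bond. The chlorine stays on its carbon, and the methyl group stays on its nitrogen. So what is open? How high is the barrier of this step, and which number do you mean when you say "the barrier"?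

One convention comes before any number: the level is ωB97M-V/def2-TZVP//B3LYP-D3(BJ)/def2-SVP in the gas phase, the energies are given in electronic energy and a barrier is counted from the separated molecules, unless something else is named. On that footing the calculation gives a barrier of 7.9 kcal/mol in electronic energy above the separated molecules at ωB97M-V/def2-TZVP//B3LYP-D3(BJ)/def2-SVP in the gas phase.

Take the kinds of energy in turn. Zero-point energy is the vibrational energy that a molecule keeps even in its lowest state. With it included, you have a barrier of 8.9 kcal/mol in electronic energy with zero-point energy above the separated molecules at ωB97M-V/def2-TZVP//B3LYP-D3(BJ)/def2-SVP in the gas phase. And enthalpy? Here you find a barrier of 7.9 kcal/mol in enthalpy above the separated molecules at ωB97M-V/def2-TZVP//B3LYP-D3(BJ)/def2-SVP in the gas phase. Next comes free energy, and the harmonic treatment brings a barrier of 21.4 kcal/mol in free energy (harmonic, 1 atm) above the separated molecules at ωB97M-V/def2-TZVP//B3LYP-D3(BJ)/def2-SVP in the gas phase. Treat the low modes after Grimme and you reach a barrier of 20.3 kcal/mol in free energy (low modes after Grimme, 1 atm) above the separated molecules at ωB97M-V/def2-TZVP//B3LYP-D3(BJ)/def2-SVP in the gas phase. What does the standard state do? The harmonic treatment now brings a barrier of 19.5 kcal/mol in free energy (harmonic, 1 M) above the separated molecules at ωB97M-V/def2-TZVP//B3LYP-D3(BJ)/def2-SVP in the gas phase. The low modes after Grimme bring a barrier of 18.4 kcal/mol in free energy (low modes after Grimme, 1 M) above the separated molecules at ωB97M-V/def2-TZVP//B3LYP-D3(BJ)/def2-SVP in the gas phase.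

Now the other question: from where do you count? So far every number started from the separated molecules. The complex of the two partners is a second starting point, a minimum at the reactant end of the path. On this zero the climb comes out as a barrier of 11.7 kcal/mol in electronic energy above the complex of the two partners at ωB97M-V/def2-TZVP//B3LYP-D3(BJ)/def2-SVP in the gas phase. With the low modes after Grimme, the same zero gives a barrier of 13.7 kcal/mol in free energy (low modes after Grimme, 1 atm) above the complex of the two partners at ωB97M-V/def2-TZVP//B3LYP-D3(BJ)/def2-SVP in the gas phase. How far apart do the two zeros lie? Counted from the complex of the two partners the barrier in electronic energy at B3LYP-D3(BJ)/def2-SVP in the gas phase is 6.1 kcal/mol higher than counted from the separated molecules. Keep basis-set superposition in mind: with a double-zeta basis, partners that sit close use each other's basis functions, so the complex and the saddle point both come out a few kcal/mol too low relative to the separated molecules.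

Where does the step lead? The step shows a reaction energy that comes to -51.9 kcal/mol in electronic energy between the minima at the two ends of the path at ωB97M-V/def2-TZVP//B3LYP-D3(BJ)/def2-SVP in the gas phase. The same step shows a reaction energy that comes to -44.1 kcal/mol in electronic energy between the minima at the two ends of the path at B3LYP-D3(BJ)/def2-SVP in the gas phase.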